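Reading the groups off the drawing first: `[CH2:2]=[N+:3]=[N-:4].CC(C)(C)O/[CH:7]=[CH:6]\C>>CC(C)(C)O[C@@H:7]1[N:4]=[N:3][CH2:2][C@@H:6]1C`. On the alkene, C7 carries the tert-butoxy group through its oxygen and C6 carries the methyl group, and each of these two carbons keeps one hydrogen. On the diazo partner, C2 is a bare methylene end joined to N3, and N4 is the terminal nitrogen.

As drawn, from left to right, this step is a 1,3-dipolar cycloaddition of a diazo compound to an alkene.

Two bonds form, C2-C6 and N4-C7. C2-N3 and C6-C7 each drop to a single bond. The product `C[C@H]1CN=N[C@H]1OC(C)(C)C` is a five-membered ring.

How high should the climb be? The forecaster pictured the diazo partner as a nucleophilic dipole that would favour electron-poor alkenes. The forecaster reasoned that the alkoxy group on C7 pushed electron density toward C6. The forecaster judged this a mismatched pairing of two electron-rich partners, so the barrier should be clearly above that of a simple alkene. On the energy of the whole step, the forecaster expected that turning two pi bonds into two new single bonds would release energy, and it thought the loss of enol ether conjugation would trim that.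

Now the numbers, and first the convention: what follows is electronic energy at ωB97M-V/def2-TZVP on geometries from B3LYP-D3(BJ)/def2-SVP in the gas phase, with each barrier counted from the separated molecules, wherever nothing else is named. The calculation gives a barrier of 20.4 kcal/mol above the separated molecules, in electronic energy at ωB97M-V/def2-TZVP//B3LYP-D3(BJ)/def2-SVP in the gas phase. The blind forecast of 22.0 kcal/mol for the barrier in electronic energy above the separated molecules at ωB97M-V/def2-TZVP//B3LYP-D3(BJ)/def2-SVP in the gas phase lies 1.6 kcal/mol over the calculated value and counts as a hit.

The other starting point is the complex of the two partners at the reactant end of the path. The calculation has a barrier of 25.2 kcal/mol above the complex of the two partners, in electronic energy at ωB97M-V/def2-TZVP//B3LYP-D3(BJ)/def2-SVP in the gas phase. Now the same two zeros on the level of the geometries. Counted from the complex of the two partners the barrier in electronic energy at B3LYP-D3(BJ)/def2-SVP in the gas phase is 6.6 kcal/mol higher than counted from the separated molecules. The depth of the complex is no sharp number here: in a double-zeta basis close partners borrow each other's basis functions, and that lowers both the complex and the transition state by a few kcal/mol against the separated molecules.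

The level of theory is the next thing to vary, with the geometries left alone. On the geometries optimised at B3LYP-D3(BJ)/def2-SVP, the saddle point's and those of the minima on both sides, the barrier in electronic energy above the separated molecules in the gas phase comes to 16.2 kcal/mol at B3LYP-D3(BJ)/def2-SVP, 20.0 kcal/mol at ωB97X-D/6-311+G(d,p), 22.2 kcal/mol at ωB97X-D/def2-TZVP and 20.4 kcal/mol at ωB97M-V/def2-TZVP. Two shifts come off that line-up. Going from B3LYP-D3(BJ)/def2-SVP to ωB97X-D/6-311+G(d,p)//B3LYP-D3(BJ)/def2-SVP, in electronic energy in the gas phase, raises the barrier, counted from the separated molecules, by 3.8 kcal/mol. Going from B3LYP-D3(BJ)/def2-SVP to ωB97X-D/def2-TZVP//B3LYP-D3(BJ)/def2-SVP, in electronic energy in the gas phase, raises the barrier, counted from the separated molecules, by 6.0 kcal/mol.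

Last come four continuum media. First, the barrier, counted from the separated molecules, rises by 1.4 kcal/mol on the way from the gas phase into a conductor-like polarizable continuum model of acetonitrile, at B3LYP-D3(BJ)/def2-SVP, in electronic energy. Second, the barrier, counted from the separated molecules, moves by 0.2 kcal/mol on the way from the gas phase into the SMD (solvation model based on density) continuum model of acetonitrile, at B3LYP-D3(BJ)/def2-SVP, in electronic energy: the two values count as about the same. Third, the barrier, counted from the separated molecules, moves by 0.8 kcal/mol on the way from the gas phase into a conductor-like polarizable continuum model of toluene, at B3LYP-D3(BJ)/def2-SVP, in electronic energy: the two values count as about the same. Fourth, the barrier, counted from the separated molecules, moves by 0.2 kcal/mol on the way from the gas phase into the SMD (solvation model based on density) continuum model of toluene, at B3LYP-D3(BJ)/def2-SVP, in electronic energy: the two values count as about the same.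

Where does the step lead? The separated sides show a reaction energy that comes to -38.1 kcal/mol between the separate, relaxed molecules of the two sides, in electronic energy at ωB97M-V/def2-TZVP//B3LYP-D3(BJ)/def2-SVP in the gas phase. The path has a reaction energy that comes to -32.7 kcal/mol between the minima at the two ends of the path, in electronic energy at ωB97M-V/def2-TZVP//B3LYP-D3(BJ)/def2-SVP in the gas phase. The geometry's level has a reaction energy that comes to -25.1 kcal/mol between the minima at the two ends of the path, in electronic energy at B3LYP-D3(BJ)/def2-SVP in the gas phase. The blind forecast of -33.0 kcal/mol for the reaction energy in electronic energy between the separate, relaxed molecules of the two sides at ωB97M-V/def2-TZVP//B3LYP-D3(BJ)/def2-SVP in the gas phase lies 5.1 kcal/mol over the calculated value.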